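`COC[C:7]1=[CH:8][C:6](=O)[C@@H:3]1[Si](C)(C)C>>COC/[C:7]([CH:8]=[C:6]=O)=[CH:3]\[Si](C)(C)C`

`CC(=O)[C:7]1=[CH:8][C:6](=O)[C@@H:3]1[Si](C)(C)C>>CC(=O)/[C:7]([CH:8]=[C:6]=O)=[CH:3]\[Si](C)(C)C`

Each of the two reactions drawn here, read from left to right, is an electrocyclic ring opening of a cyclobutenone to a vinylketene.

The single change between the two structures lies on C7: the methoxymethyl member bears a methoxymethyl group there, and the acetyl member bears an acetyl group, attached through its carbonyl carbon. Each reactant is a cyclobutenone, a four-membered carbon ring with one ketone and one carbon-carbon double bond. The ring runs from C3 to C7, on to C8 and C6, and back to C3. C6 carries the ring's carbonyl oxygen, C8 carries a hydrogen, and C3 carries a hydrogen and a trimethylsilyl group; these are the same in both members. In both reactions the one bond that breaks is C6-C3, and no bond forms between atoms that were apart. C7-C3 rises to a double bond, C8-C7 drops to a single bond, and C6-C8 rises to a double bond. The varied group stands directly on C7, a reacting atom, which is bonded to C3, one end of the breaking bond. Each product is an open chain: C6 is the ketene carbon, double-bonded to its oxygen and to C8, while C7 holds the varied group and is double-bonded to C3, which bears the trimethylsilyl group.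

The numbers compared are electronic energies in the gas phase; both members' barriers are counted from the reactant at its lowest located minimum; the energies at both levels rest on the geometries optimised at B3LYP-D3(BJ)/def2-SVP; a gap is called only where it is larger than 1.0 kcal/mol.

For the methoxymethyl member the barrier at B3LYP/def2-SVP is 26.6 kcal/mol, for the acetyl member it is 25.0 kcal/mol, a gap of 1.6 kcal/mol with the acetyl member as the lower.

The methoxymethyl member comes to a barrier of 26.0 kcal/mol at B3LYP-D3(BJ)/def2-SVP, the acetyl member to one of 24.8 kcal/mol: the two lie 1.2 kcal/mol apart, and the acetyl member has the lower barrier.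

Going from B3LYP/def2-SVP to B3LYP-D3(BJ)/def2-SVP, the barrier of the methoxymethyl member moves by -0.6 kcal/mol, that of the acetyl member by -0.2 kcal/mol; the gap between the two, counted as the acetyl member's barrier less the methoxymethyl member's, changes from -1.6 kcal/mol to -1.2 kcal/mol, by 0.4 kcal/mol.

Among 350 counted pairs that 307 reactions of the class form, a barrier's move has a median size of 0.6 kcal/mol, a gap's move one of 0.3 kcal/mol, and eight of ten gaps move by no more than 0.7 kcal/mol; counted over the 221 pairs whose gap is called at B3LYP/def2-SVP: the same order at B3LYP-D3(BJ)/def2-SVP in 211, the other order in none, too close to call in 10; this pair is one of those counted.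

With a further pair of the class in view, the gap at B3LYP/def2-SVP carries over to B3LYP-D3(BJ)/def2-SVP as it is, within 0.7 kcal/mol in eight cases of ten; the barriers themselves move at least twice as far: 0.6 kcal/mol in the median against 0.3 kcal/mol; how true either level is lies outside these numbers.

The gap of this pair moves by 0.4 kcal/mol, which lies within the 0.7 kcal/mol of eight in ten; the pair's order holds: the acetyl member has the lower barrier at B3LYP/def2-SVP and at B3LYP-D3(BJ)/def2-SVP.

How often such an estimate holds was counted on some computed cases of the class; for further cases it may hold less often.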